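Student: How close does a forecast made from the structures alone come to the calculation for this step, item by item?

Tutor: Let us begin with what the forecaster had in front of it: the structures, the bonds that change, the level and the medium. It saw none of the calculation's numbers. Here is the drawn reaction: `[CH2:1]=[O+:6][O-:9].CCS[CH:4]=[CH2:8]>>CCS[C@H:4]1[CH2:1][O:6][O:9][CH2:8]1`. As drawn, from left to right, this step is a 1,3-dipolar cycloaddition of a carbonyl oxide to an alkene. Partner A is `[CH2:1]=[O+:6][O-:9]`, which bears C1, O6 and O9, and partner B is `[CH2:8]=[CH:4]SCC`, which bears C4 and C8.

Read the drawing slowly. Partner A has C1 and O9 at its two ends, with O6 in the middle. Partner B carries the ethylthio group on C4, and C8 is its plain methylene end. Two bonds form: C1-C4 and O9-C8. C1-O6 and C4-C8 each drop to a single bond. The product as drawn is a five-membered ring with two oxygens side by side and the ethylthio group on one ring carbon.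

From there the forecaster started to reason. It expected a very reactive dipole with a small frontier gap to add over a low barrier. The forecaster reasoned that the ethylthio group would push electron density onto C8, and mistook this for a good polar pairing with the oxygen end of the dipole, which in a carbonyl oxide is itself the nucleophilic end. With such a small barrier, the transition state should be early, with both forming bonds still long. The forecaster judged that C1-C4 would be the tighter of the two, since the carbon end of the dipole should carry the largest coefficient. O9-C8 was thought to trail at a greater distance. The forecaster reasoned that the thioether would stabilise positive charge on C4, while the dipole oxygen would carry negative charge.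

Now to the calculation, one item at a time. One convention comes in here: unless something else is named, an energy here is an electronic energy at ωB97M-V/def2-TZVP on geometries from B3LYP-D3(BJ)/def2-SVP in the gas phase, and a barrier is counted from the separated molecules. The calculation gives a barrier in electronic energy above the complex of the two partners at ωB97M-V/def2-TZVP//B3LYP-D3(BJ)/def2-SVP in the gas phase that comes to 6.9 kcal/mol. The other way of counting yields a barrier in electronic energy above the separated molecules at ωB97M-V/def2-TZVP//B3LYP-D3(BJ)/def2-SVP in the gas phase that comes to -0.8 kcal/mol. The blind forecast of 3.0 kcal/mol for the barrier in electronic energy above the separated molecules at ωB97M-V/def2-TZVP//B3LYP-D3(BJ)/def2-SVP in the gas phase was 3.8 kcal/mol too high. The minus sign means that the saddle point lies below the separated molecules, which first bind to a complex 7.7 kcal/mol below them. Across the whole step, the calculation reports a reaction energy in electronic energy between the separate, relaxed molecules of the two sides at ωB97M-V/def2-TZVP//B3LYP-D3(BJ)/def2-SVP in the gas phase that comes to -67.3 kcal/mol.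

Next comes the geometry, and we take the carbon end of the dipole to begin with. The optimised structure has C1-C4 measuring 2.34 Å at the transition state. The forecast of 2.20 Å for C1-C4 was 0.14 Å too short, which counts as a hit. For comparison, the path closes with C1-C4 measuring 1.55 Å at the product end of the path.

Then we go to the oxygen end of the dipole and the methylene end of partner B. Here the saddle point of the calculation, the transition state, shows O9-C8 measuring 2.32 Å at the transition state. The forecast of 2.50 Å for O9-C8 was 0.18 Å too long. The other end of the path has O9-C8 measuring 1.42 Å at the product end of the path.

Lengths are one measure, and the electrons give us another. Bond orders are Wiberg bond orders in the IAO basis and charges are IAO charges, at B3LYP-D3(BJ)/def2-SVP. Between the partners, charge moves as well: partner A has taken up 0.09 e of charge at the transition state, and partner B has given up 0.09 e of charge at the transition state. Inside the partners, the optimised structure has C1-O6 with a bond order of 1.39 at the transition state and C4-C8 with a bond order of 1.63.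

How far have the new bonds come? The bond order of C1-C4 at the transition state, 0.26, and that of O9-C8, 0.23, are about the same. For the share of each bond, C1-C4 stands at 25% of its change in bond order at the transition state, and O9-C8 stands at 23% of its change in bond order. C1-C4 and O9-C8 are about equally far along at the transition state. The two forming bonds have made 24% of their change in bond order on average at the transition state. The blind forecast that the transition state would be early holds: the transition state is early.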